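The question is how high the barrier of the step `O=C[C:7]([CH:1]=[CH2:4])=[CH2:6].CC/[CH:5]=[N:8]/C>>CC[C@@H:5]1[CH2:6][C:7](C=O)=[CH:1][CH2:4][N:8]1C` lies, and how far that barrier differs from one level of theory to another.

Two bonds have to be made: C6-C5 joins a methylene end of the diene part to the imine carbon, and C4-N8 joins the other methylene end to the imine nitrogen. The carbon-nitrogen double bond C5-N8 drops to a single bond. C6-C7 and C1-C4 each drop to a single bond, and C7-C1 rises to a double bond. In the product, C5, C6, C7, C1, C4 and N8 make up a ring of six atoms. C5 bears the ethyl group, N8 bears the methyl group, and the formyl group stays on C7. The step drawn here, read from left to right, is a hetero-Diels-Alder reaction of a diene with a heterodienophile. At the saddle point the reacting atoms form a ring of six atoms, and its shape is exo, with the ethyl group as the reference group.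

The saddle point and the minima on both sides were optimised at B3LYP-D3(BJ)/def2-SVP. Both M06-2X/6-311+G(d,p) and M06-2X/def2-TZVP enter as single points on those geometries. Three questions are open. What does each of the two other levels do to the barrier, set against the geometry's own? How high is the barrier at each level? And what is the reaction energy at each?

For all the energies that come next, the level is B3LYP-D3(BJ)/def2-SVP in the gas phase, the energies are given in electronic energy and a barrier is counted from the separated molecules, unless something else is named.

The shifts come first. For the first of the single-point levels, set against B3LYP-D3(BJ)/def2-SVP, M06-2X/6-311+G(d,p)//B3LYP-D3(BJ)/def2-SVP raises the barrier, counted from the separated molecules, by 2.9 kcal/mol; both barriers are in electronic energy in the gas phase. For the second, set against B3LYP-D3(BJ)/def2-SVP, M06-2X/def2-TZVP//B3LYP-D3(BJ)/def2-SVP raises the barrier, counted from the separated molecules, by 4.5 kcal/mol; both barriers are in electronic energy in the gas phase.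

Now the barriers themselves, in the same order of levels, starting from the geometry's own. The step faces a barrier of 16.4 kcal/mol in electronic energy above the separated molecules at B3LYP-D3(BJ)/def2-SVP in the gas phase. Next comes a barrier of 19.3 kcal/mol in electronic energy above the separated molecules at M06-2X/6-311+G(d,p)//B3LYP-D3(BJ)/def2-SVP in the gas phase. Then comes a barrier of 20.9 kcal/mol in electronic energy above the separated molecules at M06-2X/def2-TZVP//B3LYP-D3(BJ)/def2-SVP in the gas phase.

The last question concerns the two ends of the step, the reactants and the product. The calculation finds a reaction energy of -36.6 kcal/mol in electronic energy between the separate, relaxed molecules of the two sides at B3LYP-D3(BJ)/def2-SVP in the gas phase. Next stands a reaction energy of -37.5 kcal/mol in electronic energy between the separate, relaxed molecules of the two sides at M06-2X/6-311+G(d,p)//B3LYP-D3(BJ)/def2-SVP in the gas phase. The remaining entry is a reaction energy of -35.8 kcal/mol in electronic energy between the separate, relaxed molecules of the two sides at M06-2X/def2-TZVP//B3LYP-D3(BJ)/def2-SVP in the gas phase.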